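I start with the drawn structures. The hydrogen member is `C/[CH:1]=[CH:8]/[NH:5][CH:4]=O` and it goes to `[H]/[N:5]=[CH:8]\[CH:1](C)[CH:4]=O`. The methyl member is `C/[CH:1]=[C:8](\C)[NH:5][CH:4]=O` and it goes to `[H]/[N:5]=[C:8](/C)[CH:1](C)[CH:4]=O`. In both, a formyl group sits on N5, with C4 as its carbon. N5 is bonded to C8, and C8 is double-bonded to C1. C1 carries a methyl group in both members, and that one never varies. The group that varies sits on C8: hydrogen in one member, methyl in the other.

Now the bonds. N5-C4 breaks. C4-C1 forms. C8-C1 drops to a single bond, and N5-C8 rises to a double bond. The formyl carbon moves from N5 to C1, and the reacting atoms form a ring of four at the transition state. I note where the change sits. It sits on C8, a reacting atom, bonded to both the atom that C4 leaves and the atom that C4 reaches.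

What would that group do? The forecaster pictured partial positive charge on C8 at the transition state. A methyl group there should ease that charge by weak donation. It should also make C1 a better nucleophile. The forecaster reasoned that the same group would stabilise the reactant alkene too, and that this should trim the advantage without reversing it. The forecaster concluded that the methyl member would have the lower barrier. It guessed the size of the gap as well.

Barriers are counted from the minimum at the reactant end of the path; unless something else is named they are given in electronic energy, in the gas phase, at ωB97M-V/def2-TZVP//B3LYP-D3(BJ)/def2-SVP. The blind forecast that the methyl member would have the lower barrier holds: the barrier in electronic energy above the minimum at the reactant end of the path at ωB97M-V/def2-TZVP//B3LYP-D3(BJ)/def2-SVP in the gas phase for the hydrogen member, 72.2 kcal/mol, is higher than that for the methyl member, 66.6 kcal/mol. As for the margin, the blind forecast of 2.0 kcal/mol for the gap by which the methyl member would lie below the other, both barriers taken in electronic energy above the minimum at the reactant end of the path at ωB97M-V/def2-TZVP//B3LYP-D3(BJ)/def2-SVP in the gas phase, came out 3.6 kcal/mol too small.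

I write the effect of the change down plainly. The barrier in electronic energy above the minimum at the reactant end of the path at ωB97M-V/def2-TZVP//B3LYP-D3(BJ)/def2-SVP in the gas phase of the methyl member lies 5.6 kcal/mol below that of the hydrogen member.

Now I look inside each transition state. I keep to the two bonds that carry the formyl carbon, N5-C4 and C4-C1. C8 stands next to N5 and next to C1, and I ask about both bonds. By bond order is meant the Wiberg bond order in the IAO basis, at B3LYP-D3(BJ)/def2-SVP. The two members are about the same in the mean share of their change in bond order that the two forming and breaking bonds have made, the share of its change in bond order that C4-C1 has made and the share of its change in bond order that N5-C4 has made, all at the transition state.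

Within each member I want the ranking of the two bonds. I begin with the hydrogen member. At the transition state of the hydrogen member, N5-C4 is further along than C4-C1. Now the methyl member. At the transition state of the methyl member, N5-C4 is further along than C4-C1.

Next I ask how evenly the bonds change, and I keep the two members beside each other. The synchronicity at the transition state of the methyl member, 0.69, is larger than that at the transition state of the hydrogen member, 0.61. Where on the path does the saddle point sit? The transition state is central in both members.

I move to the far end of the step, where the product stands. The reaction energy in electronic energy between the minima at the two ends of the path at ωB97M-V/def2-TZVP//B3LYP-D3(BJ)/def2-SVP in the gas phase for the hydrogen member, 13.1 kcal/mol, is higher than that for the methyl member, 8.7 kcal/mol.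

One check remains, for each member in turn. The hydrogen member comes to a 74.7 kcal/mol barrier in electronic energy above the minimum at the reactant end of the path at B3LYP-D3(BJ)/def2-SVP in the gas phase for the hydrogen member. The methyl member comes to a 69.6 kcal/mol barrier in electronic energy above the minimum at the reactant end of the path at B3LYP-D3(BJ)/def2-SVP in the gas phase for the methyl member.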